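What would catch your eye first in `C/[N:9]=[N+:2](\C)[N-:8]C(=O)C(F)(F)F.O=[N+]([O-])[CH:6]=[CH2:1]>>C[N:9]1[N:2](C)[N:8](C(=O)C(F)(F)F)[CH2:1][C@@H:6]1[N+](=O)[O-]`? The forecaster thought of the chain of three nitrogens as a dipole with two reactive ends, and it pictured the alkene as the target of those ends.

The step drawn here, read from left to right, is a 1,3-dipolar cycloaddition of an azimine to an alkene. Partner A is `C/[N:9]=[N+:2](\C)[N-:8]C(=O)C(F)(F)F`, which bears N2, N8 and N9, and partner B is `[CH2:1]=[CH:6][N+](=O)[O-]`, which bears C1 and C6.

Now read the drawing with me, atom by atom. On the left of the arrow, N9 carries a methyl group, N2 in the middle carries a methyl group and the formal positive charge, and N8 carries the formal negative charge and the trifluoroacetyl group. In the alkene, C6 bears the nitro group and C1 is the methylene end. On the right of the arrow you find a five-membered ring of three nitrogens and two carbons. Which bonds must change to get there? N9-C6 forms and N8-C1 forms, N9-N2 drops to a single bond, and C6-C1 drops to a single bond. You need no computer for any of that.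

Now think along with the forecaster. Which carbon of the alkene would attract the dipole? The forecaster reasoned that the nitro group would drain density from the alkene. It concluded that C1 would be the most electrophilic carbon. And which end of the dipole would go to C1? The forecaster argued that N8 would be the better nucleophile of the two ends. It expected the charge on N8 to be shared with the trifluoroacetyl carbonyl. The forecaster judged that the nitro-bearing C6 would be the less electrophilic carbon. It expected N8-C1 to be the shorter of the two forming bonds at the transition state, and it expected N9-C6 to stay clearly longer.

How far along the path would that point lie? The forecaster reasoned that a strongly polarised pairing should reach its transition state early. Both forming bonds should still be long there. And what would the climb cost? The forecaster assumed that some of the binding in the complex of the two partners would have to be paid back. It also expected the trifluoroacetyl group to blunt the nucleophilicity of the dipole somewhat.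

Now let us turn to the calculation. Where do you look to begin with? At the shape of the path. The path runs in one stage.

Next come the forming bonds, beginning with N8-C1. The optimised structure has N8-C1 at 1.96 Å at the transition state. The forecast of 2.05 Å for N8-C1 is 0.09 Å longer than the calculated value and counts as a hit.

And N9-C6? Here the calculation places N9-C6 at 2.24 Å. The forecast of 2.50 Å for N9-C6 is 0.26 Å longer than the calculated value.

For scale, you can set beside these N9-C6 at 1.44 Å at the product end of the path and N8-C1 at 1.47 Å.

A word on the scale of the next numbers: the bond orders are of Wiberg's kind, in the IAO basis and the charges are IAO charges, at B3LYP-D3(BJ)/def2-SVP. The bond order of N8-C1 at the transition state, 0.46, is larger than that of N9-C6, 0.31. On the two bonds drawn double in the partners, the saddle point has an N9-N2 bond order of 1.43 at the transition state and a C6-C1 bond order of 1.41. How far have the new bonds come? N8-C1 stands at 48% of its change in bond order, and N9-C6 stands at 30% of its change in bond order. The two forming bonds have made 39% of their change in bond order on average. The calculation also yields a synchronicity of 0.77 at the transition state. On the place of this saddle point along the path, the blind forecast that the transition state would be early holds: this is an early transition state.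

How much charge moves between the partners? Partner A has given up 0.08 e of charge at the transition state, and partner B has taken up 0.08 e of charge at the transition state. Now set the frontier orbitals beside that: the gap from the HOMO of partner B to the LUMO of partner A at B3LYP-D3(BJ)/def2-SVP, 5.4 eV, is larger than the gap from the HOMO of partner A to the LUMO of partner B at B3LYP-D3(BJ)/def2-SVP, 4.5 eV.

We come to energies. Barriers are counted from the complex of the two partners; unless something else is named they are given in free energy (low modes after Grimme, 1 M), in the gas phase, at ωB97M-V/def2-TZVP//B3LYP-D3(BJ)/def2-SVP. What does it take to bring each partner into its saddle-point geometry? The electronic distortion energy of partner A at B3LYP-D3(BJ)/def2-SVP in the gas phase, 7.7 kcal/mol, is smaller than that of partner B, 9.2 kcal/mol. Against that cost stands an electronic interaction energy of -18.1 kcal/mol between the two distorted partners at the transition state at B3LYP-D3(BJ)/def2-SVP in the gas phase. For the step as a whole, the calculation gives a -22.9 kcal/mol reaction energy in free energy (low modes after Grimme, 1 M) between the minima at the two ends of the path at ωB97M-V/def2-TZVP//B3LYP-D3(BJ)/def2-SVP in the gas phase.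

And how high is the barrier? Keeping the structures of the saddle point and of the minima on both sides as B3LYP-D3(BJ)/def2-SVP gave them, the barrier in free energy (low modes after Grimme, 1 M) above the complex of the two partners in the gas phase is 15.4 kcal/mol at B3LYP-D3(BJ)/def2-SVP, 15.5 kcal/mol at B3LYP-D3(BJ)/6-31G(d), 18.5 kcal/mol at B3LYP-D3(BJ)/def2-TZVP, 17.9 kcal/mol at M06-2X/6-31G(d) and 20.5 kcal/mol at ωB97M-V/def2-TZVP. The blind forecast of 17.0 kcal/mol for the barrier in free energy (low modes after Grimme, 1 M) above the complex of the two partners at ωB97M-V/def2-TZVP//B3LYP-D3(BJ)/def2-SVP in the gas phase lies 3.5 kcal/mol under the calculated value. The path computed for this step runs through the exo saddle point.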